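`C[C:10]1=[CH:2][CH2:6][CH:5]=[C:9](c2ccc(Br)cc2)[CH2:1]1`

The drawn molecule is a six-membered carbon ring. A methyl group sits on C10 and a bromophenyl group on C9. C10 carries a double bond to C2, and C9 carries a double bond to C5. The two remaining kinds of ring position are easy to place: C1 is a methylene carbon bonded to both substituted carbons, C9 and C10, and C6 is a methylene carbon bonded to C2 and C5. H1 stands on C1 and H6 on C6.

The step is drawn as `C[C:10]1=[CH:2][CH2:6][CH:5]=[C:9](c2ccc(Br)cc2)[CH2:1]1>>C[c:10]1[cH:2][cH:6][cH:5][c:9](-c2ccc(Br)cc2)[cH:1]1.[H][H]`.

The step drawn here, read from left to right, is a loss of dihydrogen from a cyclohexa-1,4-diene to an arene.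

Reading across the arrow, H6-C6 and C1-H1 break, and H6-H1 forms. The two methylene carbons each give up one hydrogen, and the two hydrogens leave as one molecule. How high is the saddle point between these two ends, and what becomes of that height when the kind of energy or the method changes?

The level is ωB97M-V/def2-TZVP//B3LYP-D3(BJ)/def2-SVP in the gas phase and the energies are given in electronic energy, unless something else is named; a barrier is counted from the minimum at the reactant end of the path. For this step the calculation finds a barrier in electronic energy above the minimum at the reactant end of the path at ωB97M-V/def2-TZVP//B3LYP-D3(BJ)/def2-SVP in the gas phase that comes to 50.1 kcal/mol.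

What does the number become once the vibrations enter? The next kind of energy brings in the zero-point term, and the step shows a barrier in electronic energy with zero-point energy above the minimum at the reactant end of the path at ωB97M-V/def2-TZVP//B3LYP-D3(BJ)/def2-SVP in the gas phase that comes to 45.4 kcal/mol. Going from electronic energy to electronic energy with zero-point energy at B3LYP-D3(BJ)/def2-SVP in the gas phase lowers the barrier, counted from the minimum at the reactant end of the path, by 4.6 kcal/mol.

What do the thermal terms add to this? The enthalpy gives the step a barrier in enthalpy above the minimum at the reactant end of the path at ωB97M-V/def2-TZVP//B3LYP-D3(BJ)/def2-SVP in the gas phase that comes to 45.0 kcal/mol. Going from electronic energy to enthalpy at B3LYP-D3(BJ)/def2-SVP in the gas phase lowers the barrier, counted from the minimum at the reactant end of the path, by 5.1 kcal/mol.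

And the free energy? Here the step has a barrier in free energy (harmonic, 1 atm) above the minimum at the reactant end of the path at ωB97M-V/def2-TZVP//B3LYP-D3(BJ)/def2-SVP in the gas phase that comes to 46.0 kcal/mol. Going from electronic energy to free energy (harmonic, 1 atm) at B3LYP-D3(BJ)/def2-SVP in the gas phase lowers the barrier, counted from the minimum at the reactant end of the path, by 4.1 kcal/mol. A different handling of the low modes brings a barrier in free energy (low modes after Grimme, 1 atm) above the minimum at the reactant end of the path at ωB97M-V/def2-TZVP//B3LYP-D3(BJ)/def2-SVP in the gas phase that comes to 45.9 kcal/mol.

One choice remains within the free energy. A standard state fixes the concentration of each dissolved species, or the pressure of each gas, at which its free energy is quoted. With the standard state changed, the step shows a barrier in free energy (harmonic, 1 M) above the minimum at the reactant end of the path at ωB97M-V/def2-TZVP//B3LYP-D3(BJ)/def2-SVP in the gas phase that comes to 46.0 kcal/mol. The same change made with the other handling of the low modes brings a barrier in free energy (low modes after Grimme, 1 M) above the minimum at the reactant end of the path at ωB97M-V/def2-TZVP//B3LYP-D3(BJ)/def2-SVP in the gas phase that comes to 45.9 kcal/mol.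

What happens if the structures stay as they are and only the method for the electronic energy is exchanged? Side by side, on the geometries optimised at B3LYP-D3(BJ)/def2-SVP, the saddle point's and those of the minima on both sides, the barrier in electronic energy above the minimum at the reactant end of the path in the gas phase comes to 46.5 kcal/mol at B3LYP-D3(BJ)/def2-SVP, 49.1 kcal/mol at B3LYP-D3(BJ)/6-31G(d), 46.4 kcal/mol at PBE0-D3(BJ)/def2-TZVP and 50.1 kcal/mol at ωB97M-V/def2-TZVP.

And how does each compare with the level that supplied the geometries? Set against B3LYP-D3(BJ)/def2-SVP, B3LYP-D3(BJ)/6-31G(d)//B3LYP-D3(BJ)/def2-SVP raises the barrier, counted from the minimum at the reactant end of the path, by 2.6 kcal/mol, both in electronic energy in the gas phase. Next, set against B3LYP-D3(BJ)/def2-SVP, PBE0-D3(BJ)/def2-TZVP//B3LYP-D3(BJ)/def2-SVP moves the barrier, counted from the minimum at the reactant end of the path, by 0.1 kcal/mol, which counts as about the same, both in electronic energy in the gas phase.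

Where does the step lead, once the arene and dihydrogen have formed? The step shows a reaction energy in electronic energy between the minima at the two ends of the path at B3LYP-D3(BJ)/def2-SVP in the gas phase that comes to -1.6 kcal/mol. It has a reaction energy in electronic energy between the minima at the two ends of the path at ωB97M-V/def2-TZVP//B3LYP-D3(BJ)/def2-SVP in the gas phase that comes to 0.6 kcal/mol.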